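I start with what is drawn. The reactant is `O=NOCO`, with labels `O[CH2:1][O:3][N:9]=[O:4]`. C1 is a methylene carbon. It carries a hydroxyl group on one side and O3 on the other. O3 is joined to N9, and N9 has a double bond to O4. The product is `[O:4]=[N+:9]([O-:3])[CH2:1]O`. There C1 sits on N9, and N9 carries both O3 and O4, with a formal positive charge on N9 and a formal negative charge on O3. The hydroxyl group stays on C1 throughout.

Now the bonds. C1-O3 breaks. C1-N9 forms. The carbon moves from one end of the O3-N9 link to the other end. C1, O3 and N9 make a ring of three atoms at the transition state, and O4 stands outside that ring.

What would one expect from this alone? The forecaster pictured the carbon fragment as sliding across the nitrogen-oxygen bond in a stretched arrangement of three centres. It reasoned that such a shift should be costly in energy. The forecaster thought that the lone pair of the hydroxyl oxygen could steady C1 while its bond to O3 stretches, so the barrier should be somewhat reduced by it. On the sequence, the forecaster argued that C1-O3 would have to loosen before C1 could reach N9. The forecaster judged reactant and product to be of like stability, so the saddle point was expected to lie midway. It expected a single continuous passage with no shelf on the way.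

Now I walk the path. I need conventions before any number: energies are given in electronic energy at B3LYP-D3(BJ)/def2-SVP in the gas phase, unless something else is named, and a barrier is counted from the minimum at the reactant end of the path. Also, the bond orders are of Wiberg's kind, in the IAO basis.

I stop on the reactant side of the top and look at the two bonds of C1: at 24% of the stretch of the path in which the bonds change the electronic energy at B3LYP-D3(BJ)/def2-SVP in the gas phase is 43.9 kcal/mol above the minimum at the reactant end of the path, with C1-N9 at 2.21 Å (bond order 0.05), C1-O3 at 1.96 Å (0.56).

Next question: where is the top? The transition state comes at 37% of the stretch of the path in which the bonds change. What do the two bonds look like there? At 37% of the stretch of the path in which the bonds change the electronic energy at B3LYP-D3(BJ)/def2-SVP in the gas phase is 54.7 kcal/mol above the minimum at the reactant end of the path, with C1-N9 at 2.18 Å (bond order 0.22), C1-O3 at 2.16 Å (0.23).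

How high is that in plain terms? The path's own top corresponds to a barrier in electronic energy above the minimum at the reactant end of the path at B3LYP-D3(BJ)/def2-SVP in the gas phase that comes to 54.7 kcal/mol. A single-point energy on the same geometries yields a barrier in electronic energy above the minimum at the reactant end of the path at ωB97M-V/def2-TZVP//B3LYP-D3(BJ)/def2-SVP in the gas phase that comes to 58.3 kcal/mol. On the height, the blind forecast of 50.0 kcal/mol for the barrier in electronic energy above the minimum at the reactant end of the path at B3LYP-D3(BJ)/def2-SVP in the gas phase was 4.7 kcal/mol too low.

As to where the saddle point lies, the blind forecast that the transition state would be central holds: judged by how far the bond changes have come, the transition state is central.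

Now I go over to the product side. What I want to see is the contact of C1 with N9, and what remains between C1 and O3: at 76% of the stretch of the path in which the bonds change the electronic energy at B3LYP-D3(BJ)/def2-SVP in the gas phase is 22.4 kcal/mol above the minimum at the reactant end of the path, with C1-N9 at 2.00 Å (bond order 0.53), C1-O3 at 2.48 Å (0.09).

I want the sequence pinned down by the midpoints of the two changes. C1-O3 is half changed at 27% of the stretch of the path in which the bonds change. C1-N9 is half changed at 53% of that stretch. The blind forecast that C1-O3 would change before C1-N9 along the path holds: along the path C1-O3 changes before C1-N9.

One question is left, the form of the passage as a whole. The forecast that the path would run in one stage holds: along the path the bonds change in one stage.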